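Read the groups on and next to the reacting atoms straight off the drawing: `[H]/N=[C:2](/N[O:4][CH3:5])[N:8](C)N>>[H]/N=[C:2](/N[O-:4])[N+:8](C)(N)[CH3:5]`. A carbon-nitrogen bond forms and a carbon-oxygen bond breaks: this pattern the step shares with the other members of its class, steps that start from one molecule, all from two public data sets, all recomputed alike. The sorting looks at the changing bonds and at which of them share an atom, at nothing beyond in the molecule; the members hold up to 10 non-hydrogen atoms.

What do you see in the reactant, `[H]/N=[C:2](/N[O:4][CH3:5])[N:8](C)N`? You see a carbon, C2, that carries three nitrogens. The first is joined to C2 by a double bond and bears a hydrogen. The second bears a hydrogen and is singly bonded to O4, and O4 carries C5, a methyl carbon with its three hydrogens: a methoxy group on nitrogen. The third nitrogen is N8, a neutral atom with three single bonds: to C2, to a methyl group of its own and to an amino group. How are O4 and N8 linked? They are linked through C2 and the nitrogen that bears O4.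

Which bonds change? The methyl group C5 is bonded to O4 on the left of the arrow and to N8 on the right: C5-O4 breaks and C5-N8 forms. What is new in the product, `[H]/N=[C:2](/N[O-:4])[N+:8](C)([CH3:5])N`? N8 now has four single bonds, to two methyl groups, the amino group and C2, and it bears a positive formal charge. O4 keeps one bond, to its nitrogen, and bears a negative formal charge.

Geometries from B3LYP-D3(BJ)/def2-SVP; on them electronic energies in the gas phase, barriers from the minimum at the reactant end of the path. Between M06-2X/def2-TZVP and ωB97M-V/def2-TZVP this step's barrier moves by -2.8 kcal/mol: from 76.0 kcal/mol to 73.2 kcal/mol. Its class, 120 steps computed alike, has a median of -2.3 kcal/mol for that change, with eight of ten from -3.1 kcal/mol to -0.2 kcal/mol: this step lies inside that span. The barrier at ωB97M-V/def2-TZVP of a next step computed alike is estimated by its barrier at M06-2X/def2-TZVP with the class's median added, give or take 2.1 kcal/mol: eight of ten or more of the counted steps lay inside. Taken as it is, this step's barrier at M06-2X/def2-TZVP misses the one at ωB97M-V/def2-TZVP by 2.8 kcal/mol; the sum with the median, 73.7 kcal/mol, is 0.5 kcal/mol off, within the allowance. This step belongs to the 120 steps counted.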